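`C[N:4]1[C:8](=[O:7])[C:6](=[O:5])[C:10](Cl)=[C:2]1c1ccco1`

The forecaster thought that everything would turn on the carbonyl carbon C8 in the ring. I write the step down: `C[N:4]1[C:8](=[O:7])[C:6](=[O:5])[C:10](Cl)=[C:2]1c1ccco1>>C/[N:4]=[C:2](\c1ccco1)[C:10](Cl)=[C:6]=[O:5].[C-:8]#[O+:7]`.

As drawn, from left to right, this step is a loss of carbon monoxide from a pyrrole-2,3-dione to an imidoylketene.

I read the drawing before anything else. The ring has five atoms: N4, C8, C6, C10 and C2. The methyl group stands on N4, the chlorine on C10 and the furan ring on C2. C8 carries O7, and C6 carries O5. Two bonds break: N4-C8 and C8-C6. C8 and O7 leave as carbon monoxide. In the drawn products, N4-C2 rises to a double bond, C6-C10 rises to a double bond and C8-O7 rises to a triple bond, while C10-C2 drops to a single bond. That much I can commit to from the structures alone.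

Now the reasoning from the structures. The forecaster reasoned that the two breaking bonds would differ sharply in character. The forecaster argued that C8-C6 would be weak because it joins two carbonyl carbons. It expected that bond to be nearly severed at the transition state. The forecaster thought that N4-C8 would resist cleavage as an amide-type bond. It expected only a partial stretch there, with conjugation toward C2 helping to keep the bond in place. The forecaster expected conjugation in the open product to lower the cost of the step. Breaking an amide bond and generating a ketene should push that cost back up. The forecaster judged that comparable extrusions would need sustained heating, and it inferred its barrier from that. The forecaster concluded that one bond nearly broken and one partly stretched would make a central transition state.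

I turn to the calculation and take the geometry. The transition state has a single imaginary frequency of 205i cm-1. N4-C8 makes up 40% of the stretching of the two breaking bonds in the imaginary mode, and C8-C6 makes up 60% of the stretching of the two breaking bonds in the imaginary mode.

I start with the bond at nitrogen. For N4-C8 I note an N4-C8 distance of 1.39 Å at the reactant end of the path and an N4-C8 distance of 2.17 Å at the transition state. The forecast of 1.75 Å for N4-C8 came out 0.42 Å too short.

Now the bond between the two carbonyl carbons. The optimised structures give a C8-C6 distance of 1.56 Å at the reactant end of the path and a C8-C6 distance of 2.32 Å at the transition state. The forecast of 2.15 Å for C8-C6 came out 0.17 Å too short.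

Lengths alone leave me short, so I need bond orders. Charges are IAO charges and bond orders are Wiberg bond orders in the IAO basis, at B3LYP-D3(BJ)/def2-SVP. I read an N4-C8 bond order of 0.26 at the transition state and a C8-C6 bond order of 0.20. The bond order of C8-C6 at the transition state, 0.20, is smaller than that of N4-C8, 0.26. Around the rest of the chain I find an N4-C2 bond order of 1.67 at the transition state and a C10-C2 bond order of 1.09. The ketene end has a C6-C10 bond order of 1.50 and a C6-O5 bond order of 2.01. The departing carbon monoxide has a C8-O7 bond order of 2.36.

Next I check the charges, atom by atom. C8 has a charge of 0.38 e on C8 at the reactant end of the path and a charge of 0.18 e on C8 at the transition state. C6 has a charge of 0.29 e on C6 at the reactant end of the path and a charge of 0.43 e on C6 at the transition state.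

How does the path run? Along the path the bonds change in one stage. How far have the breaking bonds come? The two breaking bonds have made 78% of their change in bond order on average at the transition state. The blind forecast that the transition state would be central does not hold: the transition state is late.

Energy is the last question. Energies are given in electronic energy at ωB97M-V/def2-TZVP//B3LYP-D3(BJ)/def2-SVP in the gas phase and a barrier is counted from the reactant at its lowest located minimum, unless something else is named. The whole step carries a reaction energy of 37.1 kcal/mol at ωB97M-V/def2-TZVP//B3LYP-D3(BJ)/def2-SVP in the gas phase, in electronic energy, between the separate, relaxed molecules of the two sides. The climb to the transition state comes out as a barrier of 49.2 kcal/mol at ωB97M-V/def2-TZVP//B3LYP-D3(BJ)/def2-SVP in the gas phase, in electronic energy, above the reactant at its lowest located minimum. The blind forecast of 36.0 kcal/mol for the barrier in electronic energy above the reactant at its lowest located minimum at ωB97M-V/def2-TZVP//B3LYP-D3(BJ)/def2-SVP in the gas phase came out 13.2 kcal/mol too low.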